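Read the groups off the drawn reaction: `c1([C@@H](C(=O)N(C[CH:3]=[CH2:9])c2[c:2]c(ccc2F)C2(CC(=O)O)CC2)[C@@H](C)C(F)(F)F)ccc(cc1)CC>>C1CC1(CC(O)=O)c1ccc(F)c2[c:2]1[CH2:9][CH:3]CN2C([C@@H]([C@H](C(F)(F)F)C)c1ccc(CC)cc1)=O`. On the left, C2 is the aromatic ring carbon with the open valence, between the ring carbon bearing the amide nitrogen and the ring carbon bearing a cyclopropane ring with a carboxylic acid arm. A fluorine sits on the other side of the nitrogen-bearing carbon. That nitrogen also carries the allyl group, with C9 as its bare methylene end and C3 as the inner alkene carbon. One bond must form, C9-C2, and C9-C3 drops to a single bond. The drawing shows a closure of a six-membered ring by an aryl radical at an allyl group.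

The forecaster reasoned that an aryl radical is very reactive. It expected a strong new carbon-carbon bond at the price of only an alkene pi bond, so the transition state should be early, with a long forming bond. The forecaster reasoned that the tether through the nitrogen must bend for C9 to reach C2, and it expected that bending to add a cost on top of a low intrinsic barrier.

How long is the forming bond? The computation yields C9-C2 at 2.32 Å at the transition state. For that distance, the forecast of 2.30 Å for C9-C2 ended up 0.02 Å too short. Across the three structures, the alkene bond runs through C9-C3 measuring 1.32 Å at the path's start, C9-C3 measuring 1.35 Å at the saddle point and C9-C3 measuring 1.49 Å at the product end.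

Behind both energies and geometries stands the neural network potential OrbMol v2. Gas-phase electronic energy is meant, measured from the reactant-side minimum. How high is the climb? The step has a barrier that comes to 6.9 kcal/mol. On the height, the blind forecast of 7.5 kcal/mol for the barrier turned out 0.6 kcal/mol too high. Overall, the step comes with a reaction energy of -35.7 kcal/mol from start to end of the path. The path started from one starting conformer. The potential imitates ωB97M-V with def2-TZVPD.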